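`C[C:4]1=[C:5](c2ccccc2F)[CH2:6][O:9][S@:2](=O)[CH2:8]1`

C8-S2 and C6-O9 are the bonds to look at in `C[C:4]1=[C:5](c2ccccc2F)[CH2:6][O:9][S@:2](=O)[CH2:8]1>>C[C:4]([C:5](c1ccccc1F)=[CH2:6])=[CH2:8].O=[S:2]=[O:9]`.

As drawn, from left to right, this step is a retro-hetero-Diels-Alder loss of sulfur dioxide from a sultine to a diene.

What is the molecule on the left? It is `C[C:4]1=[C:5](c2ccccc2F)[CH2:6][O:9][S@:2](=O)[CH2:8]1`, a six-membered ring that runs through C4, C5, C6, O9, S2 and C8. C4 and C5 share the double bond of the ring. C6 is a methylene carbon bonded to O9, and C8 is a methylene carbon bonded to S2. S2 also carries a second oxygen, outside the ring, through a double bond, and it is drawn with a defined configuration. C4 bears a methyl group. C5 bears a phenyl ring with a fluorine on the carbon next to the point of attachment.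

What stands on the right? There are two molecules. One is the diene `[CH2:8]=[C:4](C)[C:5](=[CH2:6])c1ccccc1F`, an open chain of C8, C4, C5 and C6 with methylene ends at C8 and C6, the methyl group on C4 and the fluorinated phenyl ring on C5. The other is sulfur dioxide, `O=[S:2]=[O:9]`, in which S2 is bonded to O9 and to the second oxygen.

Which bonds are gone? C8-S2 and C6-O9 both break, and the ring opens at two places.

Which bonds are new? The right side has no bond between two atoms that are unbonded on the left. Three bonds of the ring gain bond order instead: C8-C4 rises to a double bond, C5-C6 rises to a double bond, and O9-S2 rises to a double bond. C4-C5 drops to a single bond.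

Reaction energies are differences between the separate, relaxed molecules of the two sides; electronic energies in the gas phase are used throughout; both levels are run on one set of geometries, from B3LYP-D3(BJ)/def2-SVP.

For this step the calculation gives a reaction energy of 11.2 kcal/mol at B3LYP/def2-SVP and of 17.8 kcal/mol at B3LYP-D3(BJ)/def2-SVP; that is a shift of +6.6 kcal/mol.

Among the 326 steps counted for this class, the shift has a median of +7.7 kcal/mol, eight of ten from +6.0 kcal/mol to +8.9 kcal/mol; this step is among those counted and lies inside that span.

On a further step of the class, add 7.7 kcal/mol to its reaction energy at B3LYP/def2-SVP to estimate the one at B3LYP-D3(BJ)/def2-SVP, give or take 1.7 kcal/mol (how far that span reaches from its median); the margin is on the shift between the two levels alone, not on how accurate either level is.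

This step by the rule: 11.2 kcal/mol plus 7.7 kcal/mol comes to 18.9 kcal/mol, against 17.8 kcal/mol at B3LYP-D3(BJ)/def2-SVP; the difference, 1.1 kcal/mol, is inside the margin. A basis as small as def2-SVP describes oxidised sulfur poorly. With the geometries unchanged, a better level, ωB97M-V/def2-TZVP, gives this step a reaction energy of +11.0 kcal/mol.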